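`O=[CH:12]C(O)(O)O.C[CH:1]=[CH2:9]>>C[CH2:1][CH2:9][C:12](=O)C(O)(O)O` is the first reaction, and `C[C:11](=O)[OH:2].N/[CH:8]=[CH:6]/O>>C[C:11](=O)[CH:8](N)[CH:6](O)[OH:2]` is the second reaction. Does the addition of an aldehyde's carbon-hydrogen bond across propene keep its place relative to the addition of acetic acid's carbon-oxygen bond across an amino enol, and does the gap between their barriers keep its size, when electronic energy is replaced by free energy?

The first reaction starts from two neutral molecules. One is the aldehyde `O=[CH:12]C(O)(O)O`. Its carbonyl carbon C12 carries the hydrogen H12 and, on the other side, a carbon that bears three hydroxyl groups. The partner is propene, `C[CH:1]=[CH2:9]`, in which C1 holds the methyl group and one hydrogen, while C9 is the terminal methylene end. C1-H12 forms and C9-C12 forms. One bond, C12-H12, breaks. C9-C1 drops to a single bond. The four atoms C1, H12, C12 and C9 make up the ring of four at the saddle point. The hydrogen leaves the carbonyl carbon for the methyl-bearing alkene carbon, and the acyl carbon takes the methylene end. The product `C[CH2:1][CH2:9][C:12](=O)C(O)(O)O` is a ketone: C12 keeps its double bond to oxygen and its trihydroxymethyl neighbour, and now carries a propyl chain made of C9, C1 and the old methyl group. New at the end are a carbon-carbon single bond and a ketone in place of the aldehyde; the alkene is gone.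

The second reaction also starts from two neutral molecules. Acetic acid, `C[C:11](=O)[OH:2]`, has a carbonyl carbon C11 that carries a methyl group and the hydroxyl oxygen O2. The alkene `N/[CH:8]=[CH:6]/O` has an amino group on C8 and a hydroxyl group on C6, the two drawn trans across the double bond. C11-C8 forms and O2-C6 forms. C11-O2 breaks. C6-C8 drops to a single bond. C11, C8, C6 and O2 are the ring of four at the saddle point. The hydroxyl group moves intact: O2 keeps its hydrogen throughout, and no bond to hydrogen appears among the changing ones. The product `C[C:11](=O)[CH:8](N)[CH:6](O)[OH:2]` is a methyl ketone whose neighbouring carbon C8 bears the amino group, while C6 now bears two hydroxyl groups. The acid function is gone, the alkene is gone, and a ketone and a geminal diol stand in their place.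

Set side by side, the drawings share no molecule, yet they have several things in common. In each, a bond at a carbonyl carbon is cut and its two ends add across a carbon-carbon double bond. In each, the carbonyl carbon ends up a ketone carbon bonded to a former alkene carbon. In each, four reacting atoms close a ring at the saddle point. They part in much else. The group that leaves the carbonyl carbon is a hydrogen atom in one case and a hydroxyl group in the other. The alkene carries a methyl group in one case and two heteroatom substituents in the other. The carbonyl partner is an aldehyde with three hydroxyl groups next door in one case and a plain carboxylic acid in the other. Read off the lists of changing bonds, one or more of the bonds that form or break in the first reaction end at a hydrogen atom, in the second reaction none does; both start from two molecules and end as one.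

The level is ωB97M-V/def2-TZVP on geometries from B3LYP-D3(BJ)/def2-SVP in the gas phase throughout; each barrier is counted from the separated molecules. Temperature 298.15 K; zero-point and thermal terms from a frequency calculation at B3LYP-D3(BJ)/def2-SVP. The first reaction's barrier in kcal/mol: electronic energy 39.3; with zero-point energy 40.2; enthalpy 39.1; free energy (harmonic, 1 atm) 53.2; free energy (low modes after Grimme, 1 M) 51.5. For the second reaction, in kcal/mol: 42.9 in electronic energy, 44.4 with zero-point energy, 43.1 as an enthalpy, 58.0 as a free energy (harmonic, 1 atm), 56.1 as a free energy (low modes after Grimme, 1 M). At 298.15 K a move of the standard state from 1 atm to 1 M takes 1.9 kcal/mol (RT ln 24.46) off both free-energy barriers: two molecules become one saddle point in each reaction. What is left of the last step once the standard state is set aside, about +0.3 in the first reaction and about -0.1 kcal/mol in the second, is the low modes' treatment after Grimme.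

For the aldehyde with propene and the acid with the amino enol, zero-point energy shifts the first reaction's barrier by +0.9 and the second reaction's by +1.5 kcal/mol; 0.6 kcal/mol lies between the two steps, and the lower one is the first reaction's. Bonds to hydrogen can be counted off each drawing, and the first reaction has ten modes above 2,500 cm-1 in the two separate molecules and nine at the saddle point; the second has nine and nine; in both the first count equals the number of bonds to hydrogen atoms. In the hydrogen shift to propene and in the hydroxyl shift to the amino enol alike, of the two zero-point steps the modes above 2,500 cm-1 give -4.6 in the first reaction and -0.4 kcal/mol in the second, 4.2 kcal/mol apart, the lower in the first reaction; all other modes together give +5.5 in the first and +1.9 kcal/mol in the second. The zero-point step is the lower where a hydrogen is among the atoms whose bonds form or break, as in 72 of 100 pairs of this kind. For the aldehyde addition set beside reactions of its own type, +0.9 kcal/mol is the first reaction's zero-point step; the 275 reactions from two molecules, where a hydrogen goes from carbon to carbon, have a median of -0.4, with the first tenth at -1.3 and the last at +0.4 kcal/mol: it lies above the last. Turning to the acid addition and its own family, +1.5 kcal/mol is the second reaction's zero-point step; the 346 reactions from two molecules with no hydrogen among the atoms whose bonds form or break, whose changing bonds close a ring of four, have a median of +1.3, with the first tenth at +0.5 and the last at +2.3 kcal/mol: it lies between the two tenths. On the opening question of the aldehyde addition against the acid addition, the first reaction's barrier less the second's is -3.6 kcal/mol in electronic energy and -4.6 kcal/mol in free energy (low modes after Grimme, 1 M): the gap moves by no more than 1.0 kcal/mol.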